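I start with the groups on the reacting atoms, in the reaction as drawn: `[CH2:3]=[N+:9]=[N-:7].CN(C)[CH:5]=[CH2:2]>>CN(C)[C@H:5]1[N:7]=[N:9][CH2:3][CH2:2]1`. On the left stands diazomethane, `[CH2:3]=[N+:9]=[N-:7]`, a chain of three heavy atoms: the carbon C3, the middle nitrogen N9 and the end nitrogen N7. C3 carries two hydrogens and nothing else. N9 has the formal plus charge, N7 has the formal minus charge, and neither nitrogen bears a group. The other molecule, `[CH2:2]=[CH:5]N(C)C`, is a two-carbon alkene with a dimethylamino group on one end. That group sits on C5, along with one hydrogen, so the amine nitrogen is bonded directly to a reacting carbon. C2, the other alkene carbon, is a bare methylene end with two hydrogens, and C5 stands between it and the amine nitrogen. The two methyl groups sit on the amine nitrogen and are bonded to no reacting atom.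

The step drawn here, read from left to right, is a 1,3-dipolar cycloaddition of a diazo compound to an alkene.

Two new bonds have to be made. C3-C2 forms between the diazo carbon and the methylene end of the alkene. N7-C5 forms between the end nitrogen and the carbon that holds the dimethylamino group. C3-N9 drops to a single bond, and C2-C5 drops to a single bond. N9-N7 is drawn as a double bond on both sides of the arrow. The product is `CN(C)[C@@H:5]1[CH2:2][CH2:3][N:9]=[N:7]1`, and it carries no formal charges. Walk round it atom by atom: C5 is bonded to N7, N7 to N9, N9 to C3, C3 to C2, and C2 to C5, so a ring of five atoms closes, with two nitrogens side by side and three carbons. N7 and N9 bear neither a hydrogen nor a group in that ring. C2 and C3 are neighbouring methylene groups, each with two hydrogens. C5 keeps its hydrogen and its dimethylamino group, and it now holds four different groups: the hydrogen, the amine nitrogen, N7 and C2. At the saddle point, C3, N9, N7, C5 and C2 make up the ring of five reacting atoms.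

Counted from the complex of the two partners, the energies are electronic, at B3LYP-D3(BJ)/def2-SVP in the gas phase; how far a bond has come is measured by the share made of its change in Wiberg bond order from end to end of the path. 21.3 kcal/mol up to the saddle point, -23.5 kcal/mol from end to end of the path. At the saddle point C3-C2 measures 2.16 Å (bond order 0.39) and N7-C5 measures 2.49 Å (bond order 0.24). On the mean the two forming bonds have come 32% of their way at the saddle point; the 657 steps of its class computed alike show a median of 34%, eight of ten between 27% and 39%: this step lies inside that span. Halved at the median of their reaction energies, -23.3 kcal/mol, these steps show a median of 32% at the saddle points of the more downhill half and of 37% in the other half: in this class the bonds have come less far at the saddle points of the more downhill steps; this step is of the more downhill half. From class to class: of the 87 classes computed alike, the third whose median reaction energies are the most downhill (-107.9 kcal/mol to -31.5 kcal/mol) has its classes' saddle points at a median of 27%, the middle third 39%, the third at the uphill end (-9.5 kcal/mol to +39.7 kcal/mol) 51%; this step's class, at -23.3 kcal/mol, is of the middle third; for related steps textbooks know this direction, the more downhill the earlier the saddle point, as the Hammond postulate. In this step's class the bonds have come within 7 points of the class's median in eight of ten or more of the steps: so much to allow for on a next step of the class; less far the more downhill that next step is. For steps of this kind the more reliable ωB97M-V/def2-TZVP puts the reaction energy about 8 kcal/mol lower than B3LYP-D3(BJ)/def2-SVP does, which would make it about -32 kcal/mol for this step. At ωB97M-V/def2-TZVP the median reaction energy for this step's class would be about -31 kcal/mol in place of -23.3 kcal/mol.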